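Which bonds have to be made and broken, and between which atoms, in the step `CCC[C:7]#[N+:5][S-:6].c1cncc([C:8]#[CH:3])c1>>CCC[c:7]1[n:5][s:6][c:8](-c2cccnc2)[cH:3]1`?

As drawn, from left to right, this step is a 1,3-dipolar cycloaddition of a nitrile sulfide to an alkyne.

Good place to begin, so let us go through it bond by bond. Two bonds have to be made: C7-C3 and S6-C8. No bond is broken outright. Two further bonds stay in place and change as drawn: C7-N5 is a triple bond on the left and a ring bond on the right, and C3-C8 is likewise a triple bond on the left and a ring bond on the right.

Now take the two molecules in turn. The nitrile sulfide `CCC[C:7]#[N+:5][S-:6]` is a short linear-drawn unit of three atoms, C7, N5 and S6. C7 carries an unbranched propyl group and is triply bonded to N5. N5 carries a formal positive charge and is bonded to S6, which carries a formal negative charge and has no other neighbour.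

The alkyne `[CH:3]#[C:8]c1cccnc1` has its triple bond between C3 and C8. C3 is the terminal carbon and bears one hydrogen. C8 bears a pyridine ring, attached at the ring carbon meta to the ring nitrogen.

Now pair the ends as the labels do. C7, the carbon end of the nitrile sulfide, joins C3, the end with the hydrogen. S6, the sulfur end, joins C8, the end with the pyridine ring. N5 gains no new partner.

What is new in the product `CCC[c:7]1[cH:3][c:8](-c2cccnc2)[s:6][n:5]1` is a five-membered ring of three carbons, one nitrogen and one sulfur, in which C7 bears the propyl group, C3 its hydrogen and C8 the pyridine ring, and in which N5 and S6 carry no formal charge.

Both barriers count from the separated molecules, at B3LYP-D3(BJ)/def2-SVP, with geometries and harmonic frequencies of that level, as ideal gases at 298.15 K and 1 atm each; in this class two molecules meet at the saddle point. From electronic to Gibbs free energy a barrier adds three changes: zero-point energy, thermal enthalpy, and entropy times minus the temperature. This reaction's barrier: 5.8 kcal/mol in electronic energy, 17.4 kcal/mol in free energy; the correction is +11.6 kcal/mol. By itself the entropy term is +11.3 kcal/mol: two molecules that moved freely are one unit at the saddle point, and that motion is now vibration. In the 337 reactions counted for this class the median correction is +12.0 kcal/mol, four in five from +10.6 kcal/mol to +13.8 kcal/mol; here it lies inside that range. A margin of 1.8 kcal/mol around the electronic barrier plus 12.0 kcal/mol took in at least four in five of these reactions: keep it for a further reaction. This reaction's own sum, 17.8 kcal/mol, misses the computed 17.4 kcal/mol by 0.4 kcal/mol: inside the margin.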